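The question is what happens, bond by bond, along the path of the step `C[CH2:4][OH:5].C[C:8](c1cccc(C(F)(F)F)c1)=[O:3]>>C[CH:4]=[O:5].C[C@@H:8](c1cccc(C(F)(F)F)c1)[OH:3]`.

In `C[CH2:4][OH:5]` the carbon C4 bears a methyl group and H4, and its oxygen O5 bears H5. In `C[C:8](c1cccc(C(F)(F)F)c1)=[O:3]` the carbon C8 bears a methyl group and a benzene ring with a trifluoromethyl group, and O3 is double-bonded to C8. H4 must pass from C4 to C8, and H5 must pass from O5 to O3. So H4-C8 and H5-O3 form, while H4-C4 and O5-H5 break. C4-O5 rises to a double bond and C8-O3 drops to a single bond. The step drawn here, read from left to right, is an uncatalysed transfer of two hydrogens from an alcohol to a carbonyl group.

A forecaster reasoned that the trifluoromethyl-substituted ring would make C8 a somewhat better hydride acceptor. It reasoned that the methyl group on C4 would be only a weak donor. The forecaster argued that pushing a hydride against a neutral carbon without a metal or acid would cost a great deal. The forecaster judged the step to be uphill because an aldehyde would be the less stabilized carbonyl. It concluded that an uphill step would have a late transition state. The forecaster thought that the proton H5 would move easily. It pictured the proton shift running first and the hydride shift second. The forecaster reasoned that H4-C4 would change before H4-C8 because the hydride would leave C4 before C8 had accepted it. That sequence should give a path in two stages over a single saddle point.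

The setting, unless another is named: electronic energy, B3LYP-D3(BJ)/def2-SVP, the gas phase, with a barrier measured from the complex of the two partners. Charges are IAO charges and bond orders are Wiberg bond orders in the IAO basis. The atoms to watch are H4 and H5, and in the calculation the point at 1% of the stretch of the path in which the bonds change has an electronic energy at B3LYP-D3(BJ)/def2-SVP in the gas phase of 12.4 kcal/mol above the complex of the two partners, with 1.92 Å for H4-C8 (bond order 0.05), 1.63 Å for H5-O3 (0.11), 1.10 Å for H4-C4 (0.89), 0.98 Å for O5-H5 (0.76).

Where does the transition state lie on this stretch? 48% of the stretch of the path in which the bonds change lies before the transition state. The blind forecast that the transition state would be late does not hold: early or late is judged here by the bond orders: on average the four forming and breaking bonds have come 53% of their way at the transition state (early under 40%, late over 60%), which makes it central; the place on the way, in per cent of the stretch, is a second measure.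

How high is the saddle point? The calculation gives a barrier of 38.1 kcal/mol above the complex of the two partners, in electronic energy at ωB97M-V/def2-TZVP//B3LYP-D3(BJ)/def2-SVP in the gas phase. For the path itself the figure is a barrier of 34.6 kcal/mol above the complex of the two partners, in electronic energy at B3LYP-D3(BJ)/def2-SVP in the gas phase. The blind forecast of 40.0 kcal/mol for the barrier in electronic energy above the complex of the two partners at B3LYP-D3(BJ)/def2-SVP in the gas phase lies 5.4 kcal/mol over the calculated value.

Do the bonds change together or one after the other? Along the path H5-O3 and H4-C8 change together. Then the sequence at H4: the blind forecast that H4-C4 would change before H4-C8 along the path stays open: the calculation does not settle it. At the transition state, H4-C4 and H4-C8 are about equally far along. As for the shape of the path, the blind forecast that the path would run in two stages does not hold: the path runs in one stage.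

Look again at H4 and H5: the point at 96% of the stretch of the path in which the bonds change has an electronic energy at B3LYP-D3(BJ)/def2-SVP in the gas phase of 19.9 kcal/mol above the complex of the two partners, with 1.11 Å for H4-C8 (bond order 0.84), 0.98 Å for H5-O3 (0.77), 1.79 Å for H4-C4 (0.08), 1.67 Å for O5-H5 (0.10).

The path goes on beyond the point at 96% of that stretch: the energy there is still 14.3 kcal/mol above the minimum at the product end of the path. Next comes a reaction energy that comes to 5.6 kcal/mol between the minima at the two ends of the path, in electronic energy at B3LYP-D3(BJ)/def2-SVP in the gas phase.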